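What has to happen to the bonds in `CC[S@H+:3][SiH2-:5]>>CC[S:3][SiH3:5]`?

The bond Si5-H3 has to form and the bond S3-H3 has to break, and H3 is the atom shared by both. The step drawn here, read from left to right, is a shift of a hydrogen from sulfur to silicon in the Lewis adduct of a silylene with a single thiol molecule, the second half of the insertion into the S-H bond, computed in the gas phase. Now the two sides, one at a time. On the left stands `CC[S@H+:3][SiH2-:5]`, one molecule with two formal charges of opposite sign, positive on S3 and negative on Si5, which leaves it neutral overall. S3 bears the ethyl group as well as H3, and the drawing gives it a defined configuration. Si5 bears two hydrogens besides the one it is about to receive. On the right stands `CC[S:3][SiH3:5]`, a neutral molecule with no formal charge on any atom. Si5 now bears three hydrogens, the former H3 among them, and S3, with H3 gone, is drawn with no stereo mark.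

The class is one in which one molecule becomes another; each reaction energy is the difference between the reactant and the product, each at its lowest located minimum: what the product side has, less what the reactant side has; the level is B3LYP-D3(BJ)/def2-SVP in the gas phase, for geometries and harmonic frequencies too; for the free energies every species is an ideal gas at 1 atm and 298.15 K; the entropy term is minus the temperature times the change of entropy, product side less reactant side, a plus sign for entropy lost. In electronic energy the reaction energy is -42.7 kcal/mol, in free energy -41.8 kcal/mol: this step's correction comes to +0.9 kcal/mol. By itself the entropy term is +0.4 kcal/mol: no molecule is gained or lost, so almost none of the free motion becomes vibration, or vibration free motion; zero-point energy and thermal enthalpy account for the other +0.5 kcal/mol of the correction. Class aside, over 17,607 computed steps in which one molecule becomes another, none larger than 26 non-hydrogen atoms, the corrections centre on a median of +0.1 kcal/mol, with four in five between -1.6 kcal/mol and +3.1 kcal/mol; for a step whose class is not counted, that gives the rule by the count of molecules: the electronic reaction energy as it stands, margin 3.0 kcal/mol. Counting this class alone, 141 steps give a median correction of +1.3 kcal/mol, four in five between +0.5 kcal/mol and +2.2 kcal/mol; the step told here stands inside that range. For a further step of the class: add 1.3 kcal/mol to its electronic reaction energy to obtain the one in free energy; margin 0.9 kcal/mol (that range's widest reach from the median: at least four in five of the counted corrections are inside that margin); the two margins come from how far the corrections scatter; the error of the level itself is in neither; a class whose margin is over half of its median (0.9 kcal/mol on 1.3 kcal/mol) settles the correction's sign in four cases of five and leaves its size between +0.5 kcal/mol and +2.2 kcal/mol: the sign carries over, the amount does not. Here the rule by the count of molecules leaves -42.7 kcal/mol as it stands, and the calculation gives -41.8 kcal/mol: a gap of 0.9 kcal/mol, inside that rule's margin of 3.0 kcal/mol. By the class's median, -42.7 kcal/mol plus 1.3 kcal/mol, the estimate for this step is -41.4 kcal/mol: a gap of 0.4 kcal/mol to the computed -41.8 kcal/mol, inside the class's margin of 0.9 kcal/mol; of the two the class's rule lands nearer.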